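Let us put the two molecules on the board: partner A is `CC/C(C)=C(\[O-:2])[NH2+:3]OC`, which bears O2, N3 and H3, and partner B is `[OH2:5]`, which bears O5 and H5. We start with the HOMO of partner A at -5.0 eV at B3LYP-D3(BJ)/ma-def2-SVP (with p functions on hydrogen) and the LUMO of partner A at -0.1 eV at B3LYP-D3(BJ)/ma-def2-SVP (with p functions on hydrogen). Beside them stand the HOMO of partner B at -8.8 eV at B3LYP-D3(BJ)/ma-def2-SVP (with p functions on hydrogen) and the LUMO of partner B at 1.2 eV at B3LYP-D3(BJ)/ma-def2-SVP (with p functions on hydrogen). Which occupied orbital lies nearest to an empty one across the pair? The gap from the HOMO of partner A to the LUMO of partner B at B3LYP-D3(BJ)/ma-def2-SVP (with p functions on hydrogen), 6.2 eV, is smaller than the gap from the HOMO of partner B to the LUMO of partner A at B3LYP-D3(BJ)/ma-def2-SVP (with p functions on hydrogen), 8.7 eV.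

Now the step itself, as we draw it: `CC/C(C)=C(/[NH2+:3]OC)[O-:2].[OH2:5]>>CC/C(C)=C(/[NH:3]OC)[OH:2].[OH2:5]`. The step drawn here, read from left to right, is a proton transfer step of an addition of a nitrogen nucleophile to a heterocumulene (the proton moves in the zwitterion over one relay molecule).

Let us read the left side slowly. N3 carries H3 and a methoxy group and bears the positive formal charge, while O2 bears the negative one. Both sit on the same carbon, and that carbon is double-bonded to a carbon holding a methyl and an ethyl group. On the right, N3 is neutral, O2 holds the former H5, and the carbon-carbon double bond stays where it was drawn. Partner B stands between the two sites: O5 holds H5 on the left and the former H3 on the right. Two bonds form, H3-O5 and O2-H5, and two break, H3-N3 and O5-H5.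

Charges are IAO charges and bond orders are Wiberg bond orders in the IAO basis, at B3LYP-D3(BJ)/ma-def2-SVP (with p functions on hydrogen). What do the four bonds look like at the saddle point, and how do the two hydrogens travel? The saddle point carries a single imaginary frequency of 925i cm-1. The optimised structure has H3-O5 at 1.45 Å and O2-H5 at 1.15 Å and H3-N3 at 1.14 Å and O5-H5 at 1.29 Å at the transition state. How do the bond orders stand there? The bond order of O2-H5 at the transition state, 0.49, is larger than that of H3-O5, 0.27, and the bond order of O5-H5 at the transition state, 0.39, is smaller than that of H3-N3, 0.62.

Where does that place each bond between its two ends? H3-O5 stands at 26% of its change in bond order at the transition state, and H3-N3 stands at 24% of its change in bond order. For the other hydrogen, O2-H5 stands at 56% of its change in bond order, and O5-H5 stands at 53% of its change in bond order. Across the four, on average the four forming and breaking bonds stand at 40% of their change in bond order, and the saddle point is early. Following each hydrogen, we find that along the path H3-O5 and H3-N3 change together, and along the path O2-H5 and O5-H5 change together. Is there an intermediate on the way? The calculation says that the path has a single stage.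

Which partner gives electrons at the saddle point? Partner A has given up 0.16 e of charge at the transition state, and partner B has taken up 0.16 e of charge at the transition state.

We turn to energies now. Unless the sentence names something else, read every energy as free energy (harmonic, 1 M) at ωB97M-V/def2-TZVP on geometries from B3LYP-D3(BJ)/ma-def2-SVP (with p functions on hydrogen) in a conductor-like polarizable continuum model of water and every barrier as measured from the complex of the two partners; the geometries were optimised in that medium too. What does it cost to bend each partner into shape? The electronic distortion energy of partner A at B3LYP-D3(BJ)/ma-def2-SVP (with p functions on hydrogen) in a conductor-like polarizable continuum model of water, 7.5 kcal/mol, is smaller than that of partner B, 32.7 kcal/mol. Between the bent partners we then have an electronic interaction energy of -42.5 kcal/mol between the two distorted partners at the transition state at B3LYP-D3(BJ)/ma-def2-SVP (with p functions on hydrogen) in a conductor-like polarizable continuum model of water.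

How high is the climb? The calculation gives a barrier that comes to 4.3 kcal/mol above the complex of the two partners, in free energy (harmonic, 1 M) at ωB97M-V/def2-TZVP//B3LYP-D3(BJ)/ma-def2-SVP (with p functions on hydrogen) in a conductor-like polarizable continuum model of water. And where does the step end? It ends with a -13.0 kcal/mol reaction energy between the minima at the two ends of the path, in free energy (harmonic, 1 M) at ωB97M-V/def2-TZVP//B3LYP-D3(BJ)/ma-def2-SVP (with p functions on hydrogen) in a conductor-like polarizable continuum model of water.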